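Which bonds change in `[H]/N=[C:4]([C:9](C)=N)\[C:3](N)=[N:2]\O>>[H]/N=[C:9](/C)[N:2](O)[C:3](N)=[C:4]=N`, and how far is the barrier of this step corrected?

The ring of atoms in which the bonds change is the four-membered ring of C3, C4, C9 and N2 at the saddle point. The class of this step gathers steps that start from one molecule, drawn from a public data set and recomputed at one level, in each of which, as here, a carbon-nitrogen bond forms, a carbon-carbon bond breaks, a carbon-carbon single bond becomes a double bond and a carbon-nitrogen double bond becomes a single bond. In the steps of one class the same bonds change and the same ones share an atom; the members have at most 10 non-hydrogen atoms.

The reactant is an open chain with C4 at its centre. C4 carries an imine nitrogen bearing a hydrogen, and it is bonded on one side to C3 and on the other to C9. C9 carries a methyl group and a second imine nitrogen. C3 carries an amino group and is double-bonded to N2, and N2 carries a hydroxyl group. In the reactant, N2 and C9 share no bond: they are linked through C3 and C4. The C9-N2 bond forms and the C4-C9 bond breaks. The C3-C4 bond rises to a double bond, and the C3-N2 bond drops to a single bond. In the product, N2 bears three single bonds, to the hydroxyl oxygen, C3 and C9. C9 is bonded to N2 in place of C4. C4 now stands between two double bonds, one to C3 and one to its imine nitrogen.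

Measured from the minimum at the reactant end of the path, the two barriers share one level, B3LYP-D3(BJ)/def2-SVP in the gas phase, which also gave geometries and harmonic frequencies; in this class one molecule passes through the saddle point. The energy that vibrations keep at absolute zero, the zero-point energy, differs between starting point and saddle point: that difference is added to the electronic barrier. A correction of -3.4 kcal/mol leads from this step's barrier of 71.3 kcal/mol in electronic energy to 67.9 kcal/mol with zero-point energy. 281 of this class's steps give a median correction of -2.1 kcal/mol; their middle four fifths span -3.2 kcal/mol to -1.4 kcal/mol; the step told here lies under that range. With only the electronic barrier of a further step in hand: take off 2.1 kcal/mol, keep 1.1 kcal/mol as margin; at least four of five counted steps lay inside. Applied here the rule yields 69.2 kcal/mol, the calculation 67.9 kcal/mol; that leaves 1.3 kcal/mol, which is outside the margin.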